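How high is the barrier for `Clc1cccc([N:1]=[N+:8]=[N-:4])c1.CO/[CH:5]=[CH:6]/C#N>>CO[C@@H:5]1[N:4]=[N:8][N:1](c2cccc(Cl)c2)[C@H:6]1C#N`, and what does its transition state look like?

On seeing the structures, the forecaster reasoned that the methoxy group would push density onto C6 and that the cyano group would pull density away from C5. It reasoned that C6 would be the nucleophilic end of the alkene and that C5 would be its electrophilic end.

Let us place that thought on the drawing. The step drawn here, read from left to right, is a 1,3-dipolar cycloaddition of an azide to an alkene. Partner A is `[N-:4]=[N+:8]=[N:1]c1cccc(Cl)c1`, which bears N1, N4 and N8, and partner B is `CO/[CH:5]=[CH:6]/C#N`, which bears C5 and C6. The azide chain runs N1, N8, N4, with the chlorophenyl ring on N1 and N4 at the free end. The methoxy group stands on C5 and the cyano group on C6. Two bonds form, N1-C6 and N4-C5, so a ring of five atoms closes. C6-C5 drops to a single bond, and N1-N8 drops to a single bond.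

The forecaster thought next about the azide. It reasoned that N4 would be the more electrophilic end and that N1 would be the more nucleophilic one. The forecaster argued that the pairing of N4 with C5 and of N1 with C6 would lean on the filled orbital of the azide and the empty orbital of the alkene. It judged that this pairing would leave the strongest polarity match of the methoxy side unused, and that the chlorine on the ring would help only modestly. The forecaster inferred that the barrier should be raised by this.

On the lengths, the forecaster reasoned that N4 would bond more completely and that the cyano group would activate C5 toward attack. It expected N4-C5 to be clearly the shorter bond at the transition state, and it expected N1-C6 to stay long. The forecaster concluded from one moderately advanced bond and one long bond that the transition state would sit at a central position along the path.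

Now let us go through the calculation one item at a time, and keep each answer beside its question. Start with the shape of the path. The path has a single stage, and the saddle point carries a single imaginary frequency of 418i cm-1.

Take the bond on the aryl nitrogen. The optimised structure has N1-C6 at 2.10 Å at the transition state. The forecast of 2.35 Å for N1-C6 came out 0.25 Å too long. Then comes the bond at the free end of the azide, where the same saddle point holds N4-C5 at 2.03 Å. On this distance, the forecast of 2.10 Å for N4-C5 came out 0.07 Å too long, which counts as a hit. The finished ring has N1-C6 at 1.46 Å at the product end of the path and N4-C5 at 1.48 Å.

A measure other than length comes next. By bond order is meant the Wiberg bond order in the IAO basis, by charge the IAO charge, at B3LYP-D3(BJ)/def2-SVP. In those terms the forming bonds show N1-C6 with a bond order of 0.34 at the transition state and N4-C5 with a bond order of 0.42. The same saddle point also holds N1-N8 with a bond order of 1.39, C6-C5 with a bond order of 1.34 and N4-N8 with a bond order of 2.02. N1-C6 stands at 36% of its change in bond order, and N4-C5 stands at 44% of its change in bond order. On average the two forming bonds stand at 40% of their change in bond order. Where does that leave the transition state along the path? The blind forecast that the transition state would be central does not hold: the transition state is early.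

Now the energies. Unless something else is named, barriers are counted from the separated molecules and given in electronic energy, in the gas phase, at B3LYP-D3(BJ)/def2-TZVP//B3LYP-D3(BJ)/def2-SVP. What does it take to bring the partners into that geometry? The electronic distortion energy of partner A at B3LYP-D3(BJ)/def2-SVP in the gas phase, 26.5 kcal/mol, is larger than that of partner B, 13.0 kcal/mol. Against that cost stands an electronic interaction energy of -19.7 kcal/mol between the two distorted partners at the transition state at B3LYP-D3(BJ)/def2-SVP in the gas phase. The 26.5 kcal/mol of electronic energy to distort partner A, the 13.0 kcal/mol of electronic energy to distort partner B and the electronic interaction energy of -19.7 kcal/mol between them add up to the barrier of 19.8 kcal/mol in electronic energy above the separated molecules at B3LYP-D3(BJ)/def2-SVP in the gas phase. Over the whole step the calculation gives a reaction energy of -10.6 kcal/mol between the separate, relaxed molecules of the two sides, in electronic energy at B3LYP-D3(BJ)/def2-TZVP//B3LYP-D3(BJ)/def2-SVP in the gas phase.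

Last comes the height of the barrier. Level after level on the same structures (the saddle point and the minima on both sides, from B3LYP-D3(BJ)/def2-SVP), the barrier in electronic energy above the separated molecules in the gas phase reads 19.8 kcal/mol at B3LYP-D3(BJ)/def2-SVP, 24.7 kcal/mol at M06-2X/6-311+G(d,p), 24.8 kcal/mol at ωB97X-D/6-311+G(d,p), 24.4 kcal/mol at ωB97X-D/def2-SVP and 23.1 kcal/mol at B3LYP-D3(BJ)/def2-TZVP. The blind forecast of 18.0 kcal/mol for the barrier in electronic energy above the separated molecules at B3LYP-D3(BJ)/def2-TZVP//B3LYP-D3(BJ)/def2-SVP in the gas phase came out 5.1 kcal/mol too low. With the geometries unchanged, a better level, ωB97M-V/def2-TZVP, gives this step a barrier of 25.5 kcal/mol and a reaction energy of -21.2 kcal/mol.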